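`C[CH:6]=[N+:2]=[N-:1].CC(=O)O[CH:7]=[C:5](C)C`

Two bonds have to be made: C6-C7 forms, and N1-C5 forms. No bond between the reacting atoms is lost altogether. The partners are `C[CH:6]=[N+:2]=[N-:1]` and `CC(=O)O[CH:7]=[C:5](C)C`, and the step as a whole is `C[CH:6]=[N+:2]=[N-:1].CC(=O)O[CH:7]=[C:5](C)C>>CC(=O)O[C@@H:7]1[C@@H:6](C)[N:2]=[N:1][C:5]1(C)C`.

What do the drawn structures say about the remaining reacting bonds? C6-N2 drops to a single bond, and C7-C5 drops to a single bond as well. C6 carries a methyl group, C7 carries the acetoxy group, and C5 carries two methyl groups. In the product `CC(=O)O[C@@H:7]1[C@@H:6](C)[N:2]=[N:1][C:5]1(C)C` the atoms C7, C6, N2, N1 and C5 are joined in a closed loop.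

What shape does the saddle point have? There the reacting atoms form a ring of five atoms. The geometry of this saddle point, like those of the minima on both sides, was optimised at B3LYP-D3(BJ)/def2-SVP in the gas phase; every further level is a single point on those geometries.

How is an energy to be read in what comes next? The convention is this: unless something else is named, an energy here is an electronic energy at B3LYP-D3(BJ)/def2-SVP in the gas phase, and a barrier is counted from the separated molecules.

What does a change of basis set do while the functional is kept? For the first such change, in electronic energy in the gas phase, the change from B3LYP-D3(BJ)/def2-SVP to B3LYP-D3(BJ)/6-31G(d)//B3LYP-D3(BJ)/def2-SVP lowers the barrier, counted from the separated molecules, by 1.3 kcal/mol. For the second, in electronic energy in the gas phase, the change from B3LYP-D3(BJ)/def2-SVP to B3LYP-D3(BJ)/def2-TZVP//B3LYP-D3(BJ)/def2-SVP raises the barrier, counted from the separated molecules, by 3.0 kcal/mol.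

What happens on going to the other named levels? Taking them one by one, in electronic energy in the gas phase, the change from B3LYP-D3(BJ)/def2-SVP to M06-2X/6-31G(d)//B3LYP-D3(BJ)/def2-SVP raises the barrier, counted from the separated molecules, by 1.2 kcal/mol. Next, in electronic energy in the gas phase, the change from B3LYP-D3(BJ)/def2-SVP to ωB97M-V/def2-TZVP//B3LYP-D3(BJ)/def2-SVP raises the barrier, counted from the separated molecules, by 3.5 kcal/mol. Finally, in electronic energy in the gas phase, the change from B3LYP-D3(BJ)/def2-SVP to ωB97X-D/6-311+G(d,p)//B3LYP-D3(BJ)/def2-SVP raises the barrier, counted from the separated molecules, by 3.6 kcal/mol.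

How high, then, is the barrier itself at each of these levels? Computed in the same sequence of levels, on the geometries optimised at B3LYP-D3(BJ)/def2-SVP, the saddle point's and those of the minima on both sides, the barrier in electronic energy above the separated molecules in the gas phase comes to 11.3 kcal/mol at B3LYP-D3(BJ)/def2-SVP, 10.0 kcal/mol at B3LYP-D3(BJ)/6-31G(d), 14.3 kcal/mol at B3LYP-D3(BJ)/def2-TZVP, 12.5 kcal/mol at M06-2X/6-31G(d), 14.8 kcal/mol at ωB97M-V/def2-TZVP and 14.9 kcal/mol at ωB97X-D/6-311+G(d,p).

And how much energy separates the two sides of the step? At the geometry's own level the calculation finds a reaction energy in electronic energy between the separate, relaxed molecules of the two sides at B3LYP-D3(BJ)/def2-SVP in the gas phase that comes to -35.1 kcal/mol. With the two other basis sets it yields a reaction energy in electronic energy between the separate, relaxed molecules of the two sides at B3LYP-D3(BJ)/6-31G(d)//B3LYP-D3(BJ)/def2-SVP in the gas phase that comes to -38.8 kcal/mol and a reaction energy in electronic energy between the separate, relaxed molecules of the two sides at B3LYP-D3(BJ)/def2-TZVP//B3LYP-D3(BJ)/def2-SVP in the gas phase that comes to -31.2 kcal/mol. The next level has a reaction energy in electronic energy between the separate, relaxed molecules of the two sides at M06-2X/6-31G(d)//B3LYP-D3(BJ)/def2-SVP in the gas phase that comes to -44.9 kcal/mol. The remaining two levels come out with a reaction energy in electronic energy between the separate, relaxed molecules of the two sides at ωB97M-V/def2-TZVP//B3LYP-D3(BJ)/def2-SVP in the gas phase that comes to -42.8 kcal/mol and a reaction energy in electronic energy between the separate, relaxed molecules of the two sides at ωB97X-D/6-311+G(d,p)//B3LYP-D3(BJ)/def2-SVP in the gas phase that comes to -42.6 kcal/mol.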